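`C[C:7](=O)[N:2](C)/[C:5](C)=[N:9]/c1cccc([N+](=O)[O-])c1`

C7-N9 has to form and C7-N2 has to break, in the reaction that is drawn as `C[C:7](=O)[N:2](C)/[C:5](C)=[N:9]/c1cccc([N+](=O)[O-])c1>>C[C:7](=O)[N:9](c1cccc([N+](=O)[O-])c1)/[C:5](C)=[N:2]/C`. As drawn, from left to right, this step is a 1,3-shift of an acyl group between the two nitrogens of an amidine. In the reactant, C5 carries a methyl group, a single bond to N2 and a double bond to N9. N2 has three neighbours: C5, a methyl carbon and C7. C7 is the carbonyl carbon of an acetyl group, bearing a methyl group and a doubly bonded oxygen. N9 has two neighbours in the reactant: C5 and a carbon of a benzene ring, and that ring carries a nitro group meta to N9. C7 passes from N2 to N9: the C7-N2 bond breaks and the C7-N9 bond forms. In the same step, C5-N9 drops to a single bond and N2-C5 rises to a double bond. N9 in the product has three neighbours: C5, C7 and the ring carbon. N2 in the product has two: C5 and its methyl carbon. The product is an isomer of the reactant. As its zero a barrier has the reactant at its lowest located minimum; a solvent model enters by single points alone, on the geometries optimised in the gas phase; barriers are told in electronic energy, at B3LYP-D3(BJ)/def2-SVP. The barrier of this step is 29.8 kcal/mol in the gas phase, 27.1 kcal/mol in a conductor-like polarizable continuum model of acetonitrile: the change of medium shifts the barrier by -2.7 kcal/mol. Taking the 86 counted steps of the class together, the same change of medium shifts the barrier by -2.1 kcal/mol in the median, and by -3.8 kcal/mol to -0.8 kcal/mol in eight of ten; this step is one of the counted; it lies within that span. As for a further step of this class, the estimate of the barrier in the conductor-like model of acetonitrile is the value in the gas phase less 2.1 kcal/mol, the margin being 1.7 kcal/mol (so far does the span reach from its median); the margin is as wide as the shift scatters in the class and says nothing of a model's accuracy; at 1.7 kcal/mol the margin is over half of the median's 2.1 kcal/mol: the rule says which way the barrier shifts rather than how far. Carried out on this step, the rule gives 29.8 kcal/mol less 2.1 kcal/mol, that is 27.7 kcal/mol; the barrier computed in the conductor-like model of acetonitrile is 27.1 kcal/mol; the two lie 0.6 kcal/mol apart, inside the margin; with nothing taken off the gap would be 2.7 kcal/mol.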